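`c1ccc([N+:4](=[CH2:3])[O-:1])cc1.c1ccc([C:8]#[CH:2])nc1`

Bonds to make: C3-C8 and O1-C2, in `c1ccc([N+:4](=[CH2:3])[O-:1])cc1.c1ccc([C:8]#[CH:2])nc1>>c1ccc([N:4]2[CH2:3][C:8](c3ccccn3)=[CH:2][O:1]2)cc1`. No bond breaks outright as drawn. C3-N4 drops to a single bond. C8-C2 is drawn triple on the left and double on the right. On the left, N4 carries the formal plus charge, the phenyl ring, O1 and the methylene carbon C3, and O1 carries the formal minus charge. C8 holds the pyridine ring, joined at the ring carbon next to the ring nitrogen, and C2 holds the terminal hydrogen. On the right both formal charges are gone and a ring of five atoms stands there: O1, N4, C3, C8, C2. The pyridine ring stays on C8 and the phenyl ring stays on N4.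

As drawn, from left to right, this step is a 1,3-dipolar cycloaddition of a nitrone to an alkyne.

Note to self: one saddle point, several correct numbers for its barrier. What do I have to write down whenever I quote one? How high is it, and counted from where? How far does the number move when the method changes on fixed geometries? And what happens to it in a continuum medium?

Convention for these notes: unless something else is named, barriers are counted from the separated molecules and given in electronic energy, in the gas phase, at ωB97M-V/def2-TZVP//B3LYP-D3(BJ)/def2-SVP. The step has to clear a barrier that comes to 7.6 kcal/mol in electronic energy above the separated molecules at ωB97M-V/def2-TZVP//B3LYP-D3(BJ)/def2-SVP in the gas phase.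

The separated molecules are one zero. The two partners also sit together in a complex at the reactant end of the path, and that complex is a zero of its own. The same saddle point carries a barrier that comes to 14.8 kcal/mol in electronic energy above the complex of the two partners at ωB97M-V/def2-TZVP//B3LYP-D3(BJ)/def2-SVP in the gas phase. How far apart do the two zeros lie on the level the geometries come from? Counted from the complex of the two partners the barrier in electronic energy at B3LYP-D3(BJ)/def2-SVP in the gas phase is 9.3 kcal/mol higher than counted from the separated molecules. One caution: in a basis of this size each partner borrows the other's basis functions once the two are close, which lowers the complex and the transition state by a few kcal/mol against the separated molecules (basis-set superposition).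

Now the method. The geometries stay put, and the energy on top of them is redone. With the saddle point and the minima on both sides kept as optimised at B3LYP-D3(BJ)/def2-SVP, the barrier in electronic energy above the separated molecules in the gas phase comes to 2.0 kcal/mol at B3LYP-D3(BJ)/def2-SVP, 8.4 kcal/mol at ωB97X-D/6-311+G(d,p), 5.0 kcal/mol at ωB97X-D/def2-SVP, 9.7 kcal/mol at ωB97X-D/def2-TZVP and 7.6 kcal/mol at ωB97M-V/def2-TZVP. Each shift against the geometry's own level gets its own line in these notes. Line by line: in electronic energy in the gas phase, the change from B3LYP-D3(BJ)/def2-SVP to ωB97X-D/def2-SVP//B3LYP-D3(BJ)/def2-SVP raises the barrier, counted from the separated molecules, by 3.0 kcal/mol. Next, in electronic energy in the gas phase, the change from B3LYP-D3(BJ)/def2-SVP to ωB97X-D/6-311+G(d,p)//B3LYP-D3(BJ)/def2-SVP raises the barrier, counted from the separated molecules, by 6.4 kcal/mol. Then, in electronic energy in the gas phase, the change from B3LYP-D3(BJ)/def2-SVP to ωB97X-D/def2-TZVP//B3LYP-D3(BJ)/def2-SVP raises the barrier, counted from the separated molecules, by 7.7 kcal/mol.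

The continuum media come at the end of the list, two models for each of two media. With the first medium, the barrier, counted from the separated molecules, rises by 4.6 kcal/mol on the way from the gas phase into a conductor-like polarizable continuum model of acetonitrile, at B3LYP-D3(BJ)/def2-SVP, in electronic energy, and the barrier, counted from the separated molecules, rises by 3.6 kcal/mol on the way from the gas phase into the SMD (solvation model based on density) continuum model of acetonitrile, at B3LYP-D3(BJ)/def2-SVP, in electronic energy. With the second medium, the barrier, counted from the separated molecules, rises by 2.4 kcal/mol on the way from the gas phase into a conductor-like polarizable continuum model of toluene, at B3LYP-D3(BJ)/def2-SVP, in electronic energy, and the barrier, counted from the separated molecules, rises by 1.7 kcal/mol on the way from the gas phase into the SMD (solvation model based on density) continuum model of toluene, at B3LYP-D3(BJ)/def2-SVP, in electronic energy.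

Where does the step lead? The path has a reaction energy of -50.5 kcal/mol in electronic energy between the minima at the two ends of the path at B3LYP-D3(BJ)/def2-SVP in the gas phase. The step shows a reaction energy of -49.9 kcal/mol in electronic energy between the minima at the two ends of the path at ωB97M-V/def2-TZVP//B3LYP-D3(BJ)/def2-SVP in the gas phase.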